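Which bonds change when this beta-lactone gives two molecules, and how is the reaction energy of the step corrected? As drawn in `C[C@@:4]1(c2ccc(Cl)cc2)[CH2:2][C:5](=O)[O:6]1>>C[C:4](c1ccc(Cl)cc1)=[CH2:2].O=[C:5]=[O:6]`, C4 carries a methyl group and a para-chlorophenyl group, C2 is a methylene carbon next to it, and C5 is a carbonyl carbon. The step drawn here, read from left to right, is a loss of carbon dioxide from a beta-lactone ([2+2] cycloreversion to an alkene). The left side is one molecule, `C[C@@:4]1(c2ccc(Cl)cc2)[CH2:2][C:5](=O)[O:6]1`, a four-membered lactone ring with one stereocentre. The right side is two molecules: `[CH2:2]=[C:4](C)c1ccc(Cl)cc1`, an alkene with a para-chlorophenyl group on one of its carbons, and `O=[C:5]=[O:6]`, carbon dioxide. Two bonds of the ring break. C2-C5 breaks, which parts the methylene carbon from the carbonyl carbon. C4-O6 breaks, which parts the ring oxygen from the carbon that bears the aryl group. C2-C4, a single bond in the ring, rises to a double bond, the alkene bond of the product, and C2 becomes the methylene end of that alkene. O6-C5, also a single bond in the ring, rises to a double bond, which leaves C5 with two carbon-oxygen double bonds. Both new double bonds lie between atoms already bonded in the ring. The stereocentre at C4 is gone on the product side. All three species are drawn neutral. The level is B3LYP-D3(BJ)/def2-SVP in the gas phase, for geometries and harmonic frequencies too; both reaction energies are differences between the separate, relaxed molecules of the two sides, product side less reactant side; throughout this class one molecule becomes two; 298.15 K, every species an ideal gas at 1 atm. The correction of this step is -13.3 kcal/mol: its reaction energy is -8.7 kcal/mol in electronic energy and -22.0 kcal/mol in free energy. The entropy term alone comes to -11.8 kcal/mol: two molecules move and turn freely where one did, and what was vibration is now free motion; zero-point energy and thermal enthalpy make up the other -1.5 kcal/mol of the correction. Class aside, over 8,144 computed steps in which one molecule becomes two, none larger than 24 non-hydrogen atoms, the median of the corrections is -15.1 kcal/mol and four in five fall between -17.1 kcal/mol and -13.3 kcal/mol; without a class to go by, the estimate is the electronic reaction energy less 15.1 kcal/mol, give or take 2.0 kcal/mol. The margin is too narrow for some kinds of splitting, though, which take off about 18 kcal/mol. In this one class 172 steps are counted: median correction -13.4 kcal/mol, four fifths of them between -14.3 kcal/mol and -13.1 kcal/mol; this step lies inside that range. The reaction energy in free energy of a further step of this class is estimated by its electronic reaction energy less 13.4 kcal/mol, the margin being 0.9 kcal/mol, as far as that range reaches from the median; the margins told here describe the correction's spread, not the reaction energy's accuracy. On this step the coarser rule gives -23.8 kcal/mol against -22.0 kcal/mol computed: 1.8 kcal/mol apart, inside the coarser rule's margin of 2.0 kcal/mol. By the class's median, -8.7 kcal/mol less 13.4 kcal/mol, the estimate for this step is -22.1 kcal/mol: a gap of 0.1 kcal/mol to the computed -22.0 kcal/mol, inside the class's margin of 0.9 kcal/mol; of the two the class's rule lands nearer.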